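`[CH:4]#[N+:7][NH-:6].Fc1c(F)c(F)c([C:5]#[CH:8])c(F)c1F>>Fc1c(F)c(F)c(-[c:5]2[cH:4][n:7][nH:6][cH:8]2)c(F)c1F`

`[CH:4]#[N+:7][NH-:6].Fc1ccccc1[C:5]#[CH:8]>>Fc1ccccc1-[c:5]1[cH:4][n:7][nH:6][cH:8]1`

Read from left to right, both reactions drawn here are of one class: each is a 1,3-dipolar cycloaddition of a nitrile imine to an alkyne.

The single change between the two structures is the group on C5: a pentafluorophenyl group in the pentafluorophenyl member, a 2-fluorophenyl group in the 2-fluorophenyl member. The pentafluorophenyl ring bears fluorine on all five carbons other than the one attached to C5; the 2-fluorophenyl ring bears one fluorine, on a carbon adjacent to the point of attachment, and four hydrogens. The partner of each alkyne is the same nitrile imine, a chain of three atoms. In it C4 carries one hydrogen and is joined by a triple bond to N7, which bears a positive formal charge; N7 is joined by a single bond to N6, which bears a negative formal charge and one hydrogen. Each alkyne has its triple bond between C5 and C8, and C8 carries one hydrogen. Two bonds form in each reaction: C4-C5 and N6-C8. No bond breaks as drawn. C4-N7 drops to a double bond, and C5-C8 drops to a double bond. The varied group stands directly on C5, an atom of the new C4-C5 bond. Each product is a neutral pyrazole whose five-membered ring runs C5, C4, N7, N6, C8, with one hydrogen on N6 and the varied group on C5, between C4 and C8.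

Each structure is the one optimised at B3LYP-D3(BJ)/def2-SVP, whatever the level of its energy; the numbers compared are electronic energies in the gas phase; which barrier is the lower is said only for gaps over 1.0 kcal/mol; the zero of both barriers is the separated molecules. The barriers at B3LYP/def2-SVP are 10.5 kcal/mol for the pentafluorophenyl member and 12.1 kcal/mol for the 2-fluorophenyl member; between the two lies a gap of 1.6 kcal/mol, the pentafluorophenyl member being the lower. At B3LYP-D3(BJ)/def2-SVP the calculation gives 5.2 kcal/mol for the pentafluorophenyl member and 6.8 kcal/mol for the 2-fluorophenyl member; the pentafluorophenyl member's is the lower by 1.6 kcal/mol. Between B3LYP/def2-SVP and B3LYP-D3(BJ)/def2-SVP the two barriers move by -5.3 kcal/mol (the pentafluorophenyl member) and -5.3 kcal/mol (the 2-fluorophenyl member); the gap, the 2-fluorophenyl member's barrier less the pentafluorophenyl member's, stays at +1.6 kcal/mol: unchanged to the tenth. Among 107 counted pairs that 111 reactions of the class form, by size, the median move is 5.4 kcal/mol for a barrier and 0.4 kcal/mol for a gap, and eight gaps of ten move by 0.8 kcal/mol or less; of the 54 pairs with a called gap at B3LYP/def2-SVP the order is the same at B3LYP-D3(BJ)/def2-SVP for 41, the other way round for none and too close to call for 13; the class's count takes in this pair too. Turning to a further pair of the class, what the gap is at B3LYP/def2-SVP serves as the estimate at B3LYP-D3(BJ)/def2-SVP, and eight of ten stay within 0.8 kcal/mol of that; a single barrier is another matter: its median move, 5.4 kcal/mol, is at least twice the gap's, 0.4 kcal/mol; how true either level is lies outside these numbers. For this pair the gap's move is 0.0 kcal/mol: within the 0.8 kcal/mol that covers eight cases of ten; and the order stands: the lower barrier is the pentafluorophenyl member's at B3LYP/def2-SVP and at B3LYP-D3(BJ)/def2-SVP.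

How often such an estimate holds was counted on some computed cases of the class; for further cases it may hold less often.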